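`C[CH:5](C=O)[C-:3]=[NH2+:7]`

Question: for the shift of H5 from C5 to C3 in `C[CH:5]([C-:3]=[NH2+:7])C=O`, which gives `C/C(C=O)=C/N`, how high is the barrier and what does the transition state look like?

The forecaster pictured C3 as a carbene-like carbon that would be steadied by its nitrogen neighbour N7. It reasoned that such a centre should resist the shift of a hydrogen from the next carbon. The forecaster argued that the formyl group on C5 should loosen the C5-H5 bond and could help to spread the developing charge, and it thought that the methyl group on C5 would add some further help. The forecaster expected the product to lie well below the reactant, since the amino group on C3 and the aldehyde on C5 would be joined through the new double bond. From these points it guessed a barrier somewhat under that of a plain carbene of this kind. The forecaster inferred that so exothermic a step should have an early transition state. H5 was therefore expected to stay closer to C5 than to C3, with the breaking bond stretched only a little and the forming bond still long.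

Now the structures themselves. As drawn, C5 carries a methyl group, a formyl group, H5 and C3, and C3 bears a formal negative charge next to the positively charged N7. In the step C5-H5 breaks and C3-H5 forms. C3, C5 and H5 make up a ring of three atoms at the saddle point. According to the calculation, the path runs in one stage.

The geometry comes next. The reactant has C5-H5 measuring 1.11 Å at the reactant end of the path. At the saddle point the calculation gives C3-H5 at 1.33 Å and C5-H5 at 1.32 Å at the transition state. For the bookkeeping of bonds, by bond order is meant the Wiberg bond order in the IAO basis, by charge the IAO charge, at B3LYP-D3(BJ)/def2-SVP. By that count the calculation finds that C5-H5 has made 49% of its change in bond order at the transition state and that C3-H5 has made 45% of its change in bond order. The carbon framework shows a bond order of 1.29 for C5-C3 and a bond order of 1.44 for N7-C3. The calculation also gives a synchronicity of 0.96 at the transition state.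

Then the energies. As a convention, what follows is electronic energy at ωB97M-V/def2-TZVP on geometries from B3LYP-D3(BJ)/def2-SVP in the gas phase wherever nothing else is named, with each barrier counted from the minimum at the reactant end of the path. The calculation gives a barrier of 28.7 kcal/mol in electronic energy above the minimum at the reactant end of the path at ωB97M-V/def2-TZVP//B3LYP-D3(BJ)/def2-SVP in the gas phase. For the step as a whole it gives a reaction energy of -41.8 kcal/mol in electronic energy between the minima at the two ends of the path at ωB97M-V/def2-TZVP//B3LYP-D3(BJ)/def2-SVP in the gas phase.

The verdicts are taken item by item. On the height: the blind forecast of 19.0 kcal/mol for the barrier in electronic energy above the minimum at the reactant end of the path at ωB97M-V/def2-TZVP//B3LYP-D3(BJ)/def2-SVP in the gas phase came out 9.7 kcal/mol too low. On the place of the saddle point along the path: the blind forecast that the transition state would be early does not hold: the transition state is central. On the forming bond: the blind forecast of 1.40 Å for C3-H5 at the transition state came out 0.07 Å too long, which counts as a hit. On the breaking bond: the forecast of 1.30 Å for C5-H5 came out 0.02 Å too short, which counts as a hit.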